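`C=[C:4](C)[CH:5](N)[CH:7](C)[OH:1]`

Four bonds are in play today: C7-C4 forms, C5-O1 forms, C5-C4 breaks and C7-O1 breaks. You can read all of them off the reaction as drawn, `C=[C:4](C)[CH:5](N)[CH:7](C)[OH:1]>>C=[C:4](C)[CH:7](C)[CH:5](N)[OH:1]`. Go through the reactant atom by atom with me. C4 is the inner carbon of the double bond; it carries a methyl group and the methylene end, and it is joined to C5. C5 bears the amino group and one hydrogen, and it is joined to C7. C7 bears a methyl group, one hydrogen and the hydroxyl oxygen O1. Now look at the product. There C4 is bonded to C7, and O1 is bonded to C5, next to the amino group. You see that C4 and O1 have traded places between the two neighbouring carbons C5 and C7, while the amino group stays on C5 and the methyl group stays on C7. The hydroxyl hydrogen stays on O1 as well. At the transition state the reacting atoms form a ring of four atoms.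

Two conventions for our walk along the path. The level is B3LYP-D3(BJ)/def2-SVP in the gas phase and the energies are given in electronic energy, unless something else is named; a barrier is counted from the minimum at the reactant end of the path. Also, by bond order is meant the Wiberg bond order in the IAO basis. As for the path itself, the path has a single stage.

Where does the transition state lie? The transition state lies at 45% of the stretch of the path in which the bonds change. How high does it stand? For this saddle point the calculation returns a barrier in electronic energy above the minimum at the reactant end of the path at B3LYP-D3(BJ)/def2-SVP in the gas phase that comes to 93.7 kcal/mol. Right beside it stands a barrier in electronic energy above the minimum at the reactant end of the path at ωB97M-V/def2-TZVP//B3LYP-D3(BJ)/def2-SVP in the gas phase that comes to 96.1 kcal/mol. How far have the bond changes come there? Judged by how far the bond changes have come at the transition state, 49% on average (under 40% early, over 60% late), the transition state is central; the per cent of the stretch says where it lies on the way, which is another measure. Which bonds have moved on the most at that point? At the transition state, C5-C4 is further along than C5-O1, and at the transition state, C7-O1 is further along than C5-O1.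

Now take C5 and C7, the two carbons that trade partners. 49% into the stretch of the path in which the bonds change, the electronic energy at B3LYP-D3(BJ)/def2-SVP in the gas phase stands at 92.9 kcal/mol above the minimum at the reactant end of the path; C7-C4 is 2.05 Å long (bond order 0.46), C5-O1 is 2.22 Å long (0.21), C5-C4 is 2.22 Å long (0.21), C7-O1 is 2.08 Å long (0.24).

Do the bonds change together or one after the other? Along the path C5-C4 changes before C7-C4, along the path C5-C4 changes before C5-O1, and along the path C5-O1 lags behind C7-O1. Where on the path does each bond reach the midpoint of its change? For the two bonds that break, C5-C4 reaches half of its change at 33% of the stretch of the path in which the bonds change, and C7-O1 reaches half of its change at 36% of that stretch. For the two new bonds, C7-C4 reaches half of its change at 51% of that stretch, and C5-O1 reaches half of its change at 66% of that stretch.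

Now stay with the new bonds C7-C4 and C5-O1 and go on along the path. 98% into the stretch of the path in which the bonds change, the electronic energy at B3LYP-D3(BJ)/def2-SVP in the gas phase stands at 20.2 kcal/mol above the minimum at the reactant end of the path; C7-C4 is 1.55 Å long (bond order 0.97), C5-O1 is 1.78 Å long (0.74), C5-C4 is 2.46 Å long (0.01), C7-O1 is 2.43 Å long (0.01).

Note that the point at 98% of that stretch is not the path's end: its energy stands 24.6 kcal/mol above the minimum at the product end of the path. The calculation finds a reaction energy in electronic energy between the minima at the two ends of the path at B3LYP-D3(BJ)/def2-SVP in the gas phase that comes to -4.4 kcal/mol.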